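In the reaction `CC(C)[C:3]#[N+:10][CH-:9][C:8]1=[C:7]([CH3:6])CCC1>>CC(C)/[CH:3]=[N:10]/[CH:9]=[C:8]1/CCC[C:7]1=[CH2:6]`, an isopropyl group sits on the nitrile carbon C3, and the methyl carbon C6 sits on the ring carbon C7. The step drawn here, read from left to right, is a [1,6] shift of hydrogen from a methyl group, cis to the dipole on the far carbon of the vinyl group, to the nitrile carbon of a C-vinyl nitrile ylide, giving a 2-azatriene. The reactant `[CH3:6][C:7]1=[C:8]([CH-:9][N+:10]#[C:3]C(C)C)CCC1` contains a five-membered carbocycle with one double bond in the ring. That double bond joins C7 and C8. C8 bears C9, a carbon with one hydrogen and the formal negative charge. C9 is joined to N10, which has the formal positive charge and is triply bonded to C3. C3 carries no hydrogen in the reactant. The product `[CH2:6]=[C:7]1CCC/[C:8]1=[CH:9]/[N:10]=[CH:3]/C(C)C` has no formal charges. H6 passes from C6 to C3: H6-C6 breaks and H6-C3 is the new bond. C3 now bears the former H6 and the isopropyl group, and N10 has a double bond to C3 and a single bond to C9. The methyl group at C6 has become a methylene end, and C6-C7 rises to a double bond. C8-C9 also rises to a double bond. C7-C8 drops to a single bond. C7 and C8 are neighbouring ring atoms in the product, and each carries a double bond pointing out of the ring. Each reaction energy is taken between the reactant and the product, each at its lowest located minimum; one set of geometries, optimised at B3LYP-D3(BJ)/def2-SVP, serves both levels; the comparison is of electronic energies in the gas phase. This step's reaction energy is -20.2 kcal/mol at B3LYP-D3(BJ)/def2-SVP and -24.1 kcal/mol at ωB97M-V/def2-TZVP, a shift of -3.9 kcal/mol. Among the 166 steps counted for this class, the median shift is -4.0 kcal/mol and eight of ten fall between -5.5 kcal/mol and -2.6 kcal/mol; among those counted, this step lies inside that span. With a further step of this class in hand, the reaction energy at ωB97M-V/def2-TZVP is estimated as the one at B3LYP-D3(BJ)/def2-SVP less 4.0 kcal/mol, allowing 1.5 kcal/mol, as far as that span reaches from the median; the margin tells how well the one level can stand in for the other in this class, not how accurate either is. This step by the rule: -20.2 kcal/mol less 4.0 kcal/mol comes to -24.2 kcal/mol; the value computed at ωB97M-V/def2-TZVP is -24.1 kcal/mol, 0.1 kcal/mol away, inside the margin; if the 4.0 kcal/mol is left out, the gap comes to 3.9 kcal/mol.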